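`CC(C)(C)C[C:6]#[CH:3].C[S:2][OH:8]`

The question is how high the barrier of this step lies and how the figure depends on the kind of energy quoted.

C6 is the inner carbon of a terminal alkyne and bears a methylene group, which leads on to a carbon with three methyl groups; C3 is the terminal carbon and bears its own hydrogen. S2 bears a methyl group and O8, and O8 bears H8. The reaction as drawn is `CC(C)(C)C[C:6]#[CH:3].C[S:2][OH:8]>>CC(C)(C)C[C:6](=[CH2:3])[S@:2](C)=[O:8]`. As drawn, from left to right, this step is a syn addition of a sulfenic acid to an alkyne over five centres, giving the vinyl sulfoxide. Reading the two sides, two bonds form, C3-H8 and C6-S2, and one breaks, O8-H8. C3-C6 is drawn triple on the left and double on the right, and S2-O8 goes from single to double. The hydrogen thus ends on the terminal carbon and the sulfur on the inner one.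

How high does the saddle point lie between these structures? How far apart do the kinds of energy place that one saddle point? Where does the step end?

What follows is electronic energy at ωB97M-V/def2-TZVP on geometries from B3LYP-D3(BJ)/def2-SVP in the gas phase, with each barrier counted from the separated molecules, wherever nothing else is named. The calculation puts the climb at a 13.6 kcal/mol barrier above the separated molecules, in electronic energy at ωB97M-V/def2-TZVP//B3LYP-D3(BJ)/def2-SVP in the gas phase. Zero-point energy is the next term, and with it the climb comes out as a 12.0 kcal/mol barrier above the separated molecules, in electronic energy with zero-point energy at ωB97M-V/def2-TZVP//B3LYP-D3(BJ)/def2-SVP in the gas phase. Enthalpy is the next kind of energy, with an 11.4 kcal/mol barrier above the separated molecules, in enthalpy at ωB97M-V/def2-TZVP//B3LYP-D3(BJ)/def2-SVP in the gas phase as its figure. Going from electronic energy to enthalpy at B3LYP-D3(BJ)/def2-SVP in the gas phase lowers the barrier, counted from the separated molecules, by 2.2 kcal/mol.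

The quantity that enters a rate constant is the gap between the saddle point and the reactants in the same standard state. In its harmonic form, the climb stands at a 24.1 kcal/mol barrier above the separated molecules, in free energy (harmonic, 1 atm) at ωB97M-V/def2-TZVP//B3LYP-D3(BJ)/def2-SVP in the gas phase. Going from electronic energy to free energy (harmonic, 1 atm) at B3LYP-D3(BJ)/def2-SVP in the gas phase raises the barrier, counted from the separated molecules, by 10.5 kcal/mol. The treatment of low modes is the next choice, and it leaves a 24.8 kcal/mol barrier above the separated molecules, in free energy (low modes after Grimme, 1 atm) at ωB97M-V/def2-TZVP//B3LYP-D3(BJ)/def2-SVP in the gas phase. The standard state is the last choice, and the harmonic treatment then brings a 22.2 kcal/mol barrier above the separated molecules, in free energy (harmonic, 1 M) at ωB97M-V/def2-TZVP//B3LYP-D3(BJ)/def2-SVP in the gas phase. With the low modes treated as before, the same choice brings a 22.9 kcal/mol barrier above the separated molecules, in free energy (low modes after Grimme, 1 M) at ωB97M-V/def2-TZVP//B3LYP-D3(BJ)/def2-SVP in the gas phase.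

The step ends with a reaction energy that comes to -15.7 kcal/mol between the minima at the two ends of the path, in electronic energy at B3LYP-D3(BJ)/def2-SVP in the gas phase. It also has a reaction energy that comes to -22.3 kcal/mol between the minima at the two ends of the path, in electronic energy at ωB97M-V/def2-TZVP//B3LYP-D3(BJ)/def2-SVP in the gas phase.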